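Faced with `Clc1cccc(-c2cccc[n:4]2)c1.[CH2:2]1[O:1][O:6]1>>Clc1cccc(-c2cccc[n+:4]2[O-:1])c1.[CH2:2]=[O:6]`, the forecaster thought of a single oxygen passing from a three-membered peroxide ring to a pyridine nitrogen. As drawn, from left to right, this step is an oxidation of a pyridine at nitrogen to its N-oxide by a dioxirane. Partner A is `Clc1cccc(-c2cccc[n:4]2)c1`, which bears N4, and partner B is `[CH2:2]1[O:1][O:6]1`, which bears O1, C2 and O6. In partner A the nitrogen N4 sits in a six-membered ring, and the carbon next to it carries a chlorine-bearing benzene ring. In partner B a methylene carbon, C2, and two oxygens, O1 and O6, make up a three-membered ring. As drawn, N4-O1 forms, O1-O6 and O1-C2 break, and C2 and O6 leave as `C=O`.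

The forecaster pictured the nitrogen lone pair attacking O1 along the axis of the weak O1-O6 bond. As N4-O1 formed, O1-O6 should give way, and O6 should collapse onto C2 to make the carbonyl. The O1-C2 bond was thought to trail behind. That bond should give way only once O1 had left O6. The forecaster reasoned that trading a weak peroxide for a strong carbonyl double bond and a new nitrogen-oxygen bond should release a great deal of energy. A transfer that strongly downhill should have an early transition state. At that point the N4-O1 distance should still be long, and the O1-C2 bond should be only slightly stretched from its ring value.

Two sides would bear on the height of the barrier. The aryl ring next to the nitrogen should get in the way of the lone pair and raise the barrier somewhat. The chlorine should lower the donor power of the nitrogen a little further. The forecaster mistakenly judged the parent dioxirane, with nothing on C2, to be the most electrophilic of its family, though dioxiranes with strongly electron-withdrawing groups on that carbon are more electrophilic. The forecaster concluded that the ease of transfer and the penalty from the aryl-bearing pyridine should be set against each other to give the barrier.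

Turning to the calculation, the path runs in one stage, and the saddle point on it has a single imaginary frequency of 473i cm-1. Energies are given in enthalpy at M06-2X/def2-TZVP//B3LYP-D3(BJ)/def2-SVP in the gas phase and a barrier is counted from the separated molecules, unless something else is named. The step as a whole comes to a reaction energy of -25.5 kcal/mol at M06-2X/def2-TZVP//B3LYP-D3(BJ)/def2-SVP in the gas phase, in enthalpy, between the separate, relaxed molecules of the two sides. The climb to the saddle point is a barrier of 23.8 kcal/mol at M06-2X/def2-TZVP//B3LYP-D3(BJ)/def2-SVP in the gas phase, in enthalpy, above the separated molecules. The blind forecast of 11.0 kcal/mol for the barrier in enthalpy above the separated molecules at M06-2X/def2-TZVP//B3LYP-D3(BJ)/def2-SVP in the gas phase turned out 12.8 kcal/mol too low.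

Next comes the geometry, starting on the nitrogen side. The finished bond has an N4-O1 distance of 1.27 Å at the product end of the path, against an N4-O1 distance of 1.76 Å at the transition state. The forecast of 2.05 Å for N4-O1 turned out 0.29 Å too long. The carbon-oxygen bond of the ring starts from an O1-C2 distance of 1.38 Å at the reactant end of the path and stands at an O1-C2 distance of 1.47 Å at the transition state. The forecast of 1.47 Å for O1-C2 turned out exactly right, which counts as a hit. The peroxide link has an O1-O6 distance of 1.50 Å at the reactant end of the path, and then an O1-O6 distance of 1.96 Å at the transition state.

The orbitals of the two partners come next, with the HOMO of partner A at -6.5 eV at B3LYP-D3(BJ)/def2-SVP and the LUMO of partner B at -0.8 eV at B3LYP-D3(BJ)/def2-SVP facing each other. The gap from the HOMO of partner B to the LUMO of partner A at B3LYP-D3(BJ)/def2-SVP, 6.0 eV, is larger than the gap from the HOMO of partner A to the LUMO of partner B at B3LYP-D3(BJ)/def2-SVP, 5.7 eV.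

How far have the bonds come at the top of the climb? The bond orders are of Wiberg's kind, in the IAO basis and the charges are IAO charges, at B3LYP-D3(BJ)/def2-SVP. Charge has moved by that point: partner A has given up 0.50 e of charge at the transition state, and partner B has taken up 0.50 e of charge at the transition state. The structure there carries a bond order of 0.54 for N4-O1 at the transition state and a bond order of 0.42 for O1-O6. Between the oxygen and the carbon that stay together, the calculation has a bond order of 1.21 for O6-C2. The bond order of O1-C2 at the transition state, 0.81, is larger than that of O1-O6, 0.42. In terms of progress, N4-O1 stands at 42% of its change in bond order at the transition state, O1-O6 stands at 57% of its change in bond order, and O1-C2 stands at 16% of its change in bond order. On average the three forming and breaking bonds stand at 38% of their change in bond order. The blind forecast that the transition state would be early holds: the saddle point is early. For steps of this kind the more reliable ωB97M-V/def2-TZVP puts the barrier about 3 kcal/mol lower than M06-2X/def2-TZVP does.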